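`[N-:4]=[N+:6]=[O:8].CC(C)(C)[CH:9]=[CH2:3]`

Let us read the groups off the board. One alkene has a tert-butyl group on C9 and the other a methoxycarbonyloxy group on C9, and each meets the same molecule, `[N-]=[N+]=O`. We write both reactions out: `[N-:4]=[N+:6]=[O:8].CC(C)(C)[CH:9]=[CH2:3]>>CC(C)(C)[C@H:9]1[N:4]=[N:6][O:8][CH2:3]1` for the tert-butyl member and `[N-:4]=[N+:6]=[O:8].COC(=O)O[CH:9]=[CH2:3]>>COC(=O)O[C@H:9]1[N:4]=[N:6][O:8][CH2:3]1` for the methoxycarbonyloxy member. C9 carries the group and bonds to N4. C3, its neighbour, is a methylene end and bonds to O8. The tert-butyl group reaches C9 through carbon, the methoxycarbonyloxy group through oxygen. Two bonds form, N4-C9 and O8-C3, and a ring of five atoms is drawn in each product. C3-C9 drops to a single bond, and O8-N6 drops to a single bond as well.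

What should the change do? The forecaster reasoned that the barrier would depend mainly on how well the alkene would donate density into the dipole. It reasoned that room at C9 for N4 would count secondarily. The forecaster judged the tert-butyl group a weak donor that would stand close to the forming bond. The lone pairs on the oxygen at C9 should help, and that oxygen should take up less room. The forecaster expected the ester carbonyl to mute that donation. It thought the position on C9 would keep the oxygen from its full effect. The forecaster concluded that the methoxycarbonyloxy member would have the lower barrier. It expected those two limits to keep the gap between the members restrained.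

What follows is electronic energy at ωB97M-V/def2-TZVP on geometries from B3LYP-D3(BJ)/def2-SVP in the gas phase, with each barrier counted from the separated molecules, wherever nothing else is named. The blind forecast that the methoxycarbonyloxy member would have the lower barrier does not hold: the barrier in electronic energy above the separated molecules at ωB97M-V/def2-TZVP//B3LYP-D3(BJ)/def2-SVP in the gas phase for the methoxycarbonyloxy member, 33.2 kcal/mol, is higher than that for the tert-butyl member, 29.1 kcal/mol. As for the size of the difference, the blind forecast of 1.5 kcal/mol for the gap by which the methoxycarbonyloxy member would lie below the other, both barriers taken in electronic energy above the separated molecules at ωB97M-V/def2-TZVP//B3LYP-D3(BJ)/def2-SVP in the gas phase, came out 5.6 kcal/mol too large. Member to member, the barrier in electronic energy above the separated molecules at ωB97M-V/def2-TZVP//B3LYP-D3(BJ)/def2-SVP in the gas phase of the methoxycarbonyloxy member lies 4.1 kcal/mol above that of the tert-butyl member.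

Now we look at each saddle point. In both members the reacting atoms form a ring of five atoms. The group stands on C9. The bond to ask about next is N4-C9, and O8-C3 goes on the board beside it. The computed structures carry 2.06 Å for O8-C3 and 2.04 Å for N4-C9 at the transition state of the tert-butyl member and 2.03 Å for O8-C3 and 2.02 Å for N4-C9 at the transition state of the methoxycarbonyloxy member. The bond orders are of Wiberg's kind, in the IAO basis, at B3LYP-D3(BJ)/def2-SVP. On how far each bond has come, the two members are about the same in the N4-C9 distance, the share of its change in bond order that O8-C3 has made and the share of its change in bond order that N4-C9 has made, all at the transition state. And where on the path do the saddle points sit? The transition state is central in both members.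

We follow each path on to its ring. The reaction energy in electronic energy between the separate, relaxed molecules of the two sides at ωB97M-V/def2-TZVP//B3LYP-D3(BJ)/def2-SVP in the gas phase for the tert-butyl member, -13.3 kcal/mol, is lower than that for the methoxycarbonyloxy member, -10.3 kcal/mol. One more pair of barriers goes on the board: the barrier in electronic energy above the separated molecules at B3LYP-D3(BJ)/def2-SVP in the gas phase for the tert-butyl member, 23.6 kcal/mol, is lower than that for the methoxycarbonyloxy member, 28.1 kcal/mol.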